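`C/[N+:6]([CH2-:2])=[CH:8]/c1ccc(F)cc1.Br[C:3]#[CH:9]`

What bonds change, and at which atoms, when the two molecules of this step become one?

The ring of atoms in which the bonds change holds five atoms, C2, N6, C8, C3 and C9, and the step as drawn is `C/[N+:6]([CH2-:2])=[CH:8]/c1ccc(F)cc1.Br[C:3]#[CH:9]>>C[N:6]1[CH2:2][CH:9]=[C:3](Br)[C@H:8]1c1ccc(F)cc1`. As drawn, from left to right, this step is a 1,3-dipolar cycloaddition of an azomethine ylide to an alkyne.

The ylide, `[CH2-:2]/[N+:6](C)=[CH:8]\c1ccc(F)cc1`, has its reacting atoms in an open chain of three: C2 is a methylene end with a formal negative charge, N6 carries the formal positive charge and a methyl group, and C8 carries a hydrogen and a para-fluorophenyl group. N6 is joined to C8 by a double bond. The alkyne, `[CH:9]#[C:3]Br`, has a triple bond between C3 and C9, with bromine on C3 and hydrogen on C9. The product, `CN1CC=C(Br)[C@H]1c1ccc(F)cc1`, is one neutral molecule containing a ring of five atoms, one of them nitrogen.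

Two bonds form. The new bond C8-C3 links the aryl-bearing end of the ylide to the bromine-bearing carbon of the alkyne, and the new bond C2-C9 links the methylene end to the hydrogen-bearing carbon. C8-N6 drops to a single bond, and C3-C9 drops to a double bond. No bond breaks as drawn. The formal charges on C2 and N6 are gone on the product side, and C8 is drawn there as a stereocentre with one configuration.

In this class two molecules become one; both reaction energies are taken between the separate, relaxed molecules of the two sides, the reactant side's energy being taken off the product side's; energies, geometries and harmonic frequencies alike come from B3LYP-D3(BJ)/def2-SVP, gas phase; 298.15 K, every species an ideal gas at 1 atm. This step has an electronic reaction energy of -89.3 kcal/mol; in free energy it stands at -72.8 kcal/mol: a correction of +16.5 kcal/mol. The entropy term alone comes to +13.4 kcal/mol: the product is one molecule where two moved and turned freely, and that motion is now vibration; the rest of the correction, +3.1 kcal/mol, is zero-point energy and thermal enthalpy. Whatever the class, over 22,021 computed steps in which two molecules become one, the largest with 28 non-hydrogen atoms, the correction has a median of +18.1 kcal/mol, and four in five lie between +16.1 kcal/mol and +19.7 kcal/mol; so a step of no known class is estimated by its electronic reaction energy plus 18.1 kcal/mol, with 2.0 kcal/mol as the margin. The margin is too narrow for some kinds of joining, though, whose correction is only about 15 kcal/mol. In this class by itself 482 steps are counted: a median correction of +17.9 kcal/mol, with four in five from +16.3 kcal/mol to +19.5 kcal/mol; this step's own correction lies inside that range. Knowing the class sharpens the estimate: add 17.9 kcal/mol to the electronic reaction energy of a further step to reach the one in free energy, margin 1.6 kcal/mol, as far as that range reaches from the median; neither margin says how accurate a reaction energy is at this level: each measures the spread of the correction. This step by the coarser rule: -71.2 kcal/mol, against -72.8 kcal/mol from the calculation, a gap of 1.6 kcal/mol, inside that rule's margin of 2.0 kcal/mol. The class's rule on this step: -89.3 kcal/mol plus 17.9 kcal/mol gives -71.4 kcal/mol, 1.4 kcal/mol from the computed -72.8 kcal/mol, inside the class's margin of 1.6 kcal/mol; on this step the class's rule is the closer of the two.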